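Student: Which bonds change in this molecule, and what sits at its reacting atoms?

Tutor: Let us begin with the groups on those atoms and read them off the drawing, one side at a time: `COc1ccccc1[C-:7]([CH:3]=[CH2:2])[N+:6]#[C:8]C>>COc1ccccc1[C:7]1=[CH:3][CH2:2][C:8](C)=[N:6]1`. The step drawn here, read from left to right, is a 1,5-electrocyclisation of a C-vinyl nitrile ylide. On the left stands the open-chain ylide. C7 bears the formal negative charge, and it carries an aryl ring with a methoxy group in the ortho position. C7 also carries the vinyl group, made up of C3 and C2. C2 is the terminal methylene end of that group, with two hydrogens on it. N6, bonded to C7, bears the formal positive charge and is joined to C8 by a triple bond. C8 carries a methyl group.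

On the right stands a neutral molecule with no formal charges. It is a five-membered ring of four carbons and one nitrogen. The new bond is C8-C2, and it closes the ring. No bond between a pair of atoms is gone in the drawing. C7-C3 rises to a double bond. C3-C2 drops to a single bond. C8-N6, a triple bond on the left, drops to a double bond.

A reaction energy is the difference between the reactant and the product, each at its lowest located minimum; the geometries come from B3LYP-D3(BJ)/def2-SVP and stay the same at both levels; the comparison is of electronic energies in the gas phase. The reaction energy of this step is -44.6 kcal/mol at B3LYP-D3(BJ)/def2-SVP, -43.4 kcal/mol at B3LYP-D3(BJ)/def2-TZVP, a shift of +1.2 kcal/mol. In this class, with 99 steps counted, the shift has its median at +1.2 kcal/mol; +0.6 kcal/mol to +1.9 kcal/mol holds eight of ten; among those counted, this step lies inside that span. For a further step in this class, the class's rule gives that step's reaction energy at B3LYP-D3(BJ)/def2-TZVP as the one at B3LYP-D3(BJ)/def2-SVP plus 1.2 kcal/mol, give or take 0.7 kcal/mol (how far that span reaches from its median); it is the shift's spread that the margin measures: how near either level comes to the true value is another matter. Worked on this step, -44.6 kcal/mol plus 1.2 kcal/mol makes -43.4 kcal/mol: the value at B3LYP-D3(BJ)/def2-TZVP, to the tenth. With the geometries unchanged, a better level, ωB97M-V/def2-TZVP, gives this step a reaction energy of -53.3 kcal/mol.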